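The bonds at stake in `C[N:9]([CH:8]=O)[CH:1]=[O:4]>>C/[N:9]=[CH:1]/[O:4][CH:8]=O` are C8-O4, which forms, and N9-C8, which breaks. Sorted by what happens to the bonds, this step stands with steps that start from one molecule, from two public data sets, recomputed alike, in which likewise a carbon-oxygen bond forms, a carbon-nitrogen bond breaks, a carbon-nitrogen single bond becomes a double bond and a carbon-oxygen double bond becomes a single bond. In the steps of one class the same bonds change and the same ones share an atom; the members have at most 10 non-hydrogen atoms.

The reactant is one open-chain molecule built round N9. This nitrogen has three single bonds: one to a methyl group and one each to the formyl carbons C1 and C8. Each formyl carbon bears a hydrogen and a doubly bonded oxygen, and the oxygen on C1 is O4. As drawn, the two formyl groups are alike, and the labels alone tell them apart. The formyl group of C8 is the one that leaves N9, and the atom that receives it is O4, the oxygen of the other formyl group. In the same step N9-C1 rises to a double bond and C1-O4 drops to a single bond. The atoms C8, N9, C1 and O4 are the reacting atoms, and at the saddle point they form a ring of four atoms. In the product, N9 bears the methyl group and its double bond to C1, and O4 links C1 to the formyl carbon C8.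

Both barriers are electronic energies in the gas phase, counted from the minimum at the reactant end of the path, on geometries from B3LYP-D3(BJ)/def2-SVP. From B3LYP-D3(BJ)/def2-SVP to ωB97M-V/def2-TZVP this step's barrier goes from 44.0 kcal/mol to 42.7 kcal/mol: by -1.3 kcal/mol. Among the 122 steps of its class computed alike the median move is -1.3 kcal/mol; between -2.6 kcal/mol and +2.0 kcal/mol lie eight of ten: this step lies inside that span. A median move of -1.3 kcal/mol is less than the scatter around it: the allowance counts for more than the median; for a next step of this class computed alike, add the class's median to its barrier at B3LYP-D3(BJ)/def2-SVP and allow 3.3 kcal/mol either way for the barrier at ωB97M-V/def2-TZVP: in the class itself that held for eight of ten or more of the steps. With nothing added this step's barriers at B3LYP-D3(BJ)/def2-SVP and at ωB97M-V/def2-TZVP lie 1.3 kcal/mol apart; once the median is added the distance is 0.0 kcal/mol (the sum: 42.7 kcal/mol): within the allowance. This step is one of the 122 steps counted.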